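`C[CH:2]1[NH:7][CH:6]1[C:8](N)=[O:1]`

Start with the drawing. The reactant is a three-membered ring that holds one nitrogen. The ring atoms are C2, N7 and C6. C2 carries a methyl group. N7 carries the hydrogen H7. C6 carries an amide group, joined through its carbonyl carbon C8, and that carbon holds the carbonyl oxygen O1 and an amino group. N7 and C8 are both bonded to C6.

The reaction as drawn is `C[CH:2]1[NH:7][CH:6]1[C:8](N)=[O:1]>>C/[CH:2]=[N:7]\[CH:6]=[C:8](\N)[OH:1]`.

Reading across the arrow, H7 ends up on O1, and the ring is open between C6 and C2. O1-H7 forms, and N7-H7 and C6-C2 break. In the same step C2-N7 rises to a double bond, C8-C6 rises to a double bond, and C8-O1 drops to a single bond. The product is an open chain: the methyl group stays on C2, N7 links C2 to C6, and C8 keeps its amino group and now carries a hydroxyl group on O1. That makes six bonds to watch for one hydrogen shift and one ring opening. What is open is the height of the climb, the place of the transition state and the order in which these bonds move.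

Some ground rules for the numbers. What follows is electronic energy at B3LYP-D3(BJ)/def2-SVP in the gas phase wherever nothing else is named, with each barrier counted from the minimum at the reactant end of the path. By bond order is meant the Wiberg bond order in the IAO basis.

The atoms to watch are H7, N7 and O1, along with the ring bond C6-C2, and the calculation lets me check them at points along the path. 24% into the stretch of the path in which the bonds change, the electronic energy at B3LYP-D3(BJ)/def2-SVP in the gas phase stands at 37.8 kcal/mol above the minimum at the reactant end of the path; O1-H7 is 1.37 Å long (bond order 0.27), N7-H7 is 1.26 Å long (0.62), C6-C2 is 1.67 Å long (0.81).

My next concern is the top of the climb. Where on the path does the transition state lie? The transition state lies at 61% of the stretch of the path in which the bonds change, and judged by how far the bond changes have come, the transition state is late. How high does that transition state stand above the reactant? In the calculation the climb comes out as a 62.3 kcal/mol barrier in electronic energy above the minimum at the reactant end of the path at B3LYP-D3(BJ)/def2-SVP in the gas phase. Beside it stands a 65.1 kcal/mol barrier in electronic energy above the minimum at the reactant end of the path at ωB97M-V/def2-TZVP//B3LYP-D3(BJ)/def2-SVP in the gas phase. And which has come further at that top, N7-H7 or C6-C2? At the transition state, N7-H7 is further along than C6-C2.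

Now the order of events. Do the hydrogen transfer and the ring opening happen together, or one after the other? Along the path N7-H7 and O1-H7 change together, and along the path O1-H7 changes before C6-C2. In numbers, N7-H7 is half changed at 32% of the stretch of the path in which the bonds change, O1-H7 is half changed at 32% of that stretch, and C6-C2 is half changed at 58% of that stretch. Along the path the bonds change in one stage.

The same atoms come up once more: H7 with N7 and O1, and the ring bond C6-C2. 100% into the stretch of the path in which the bonds change, the electronic energy at B3LYP-D3(BJ)/def2-SVP in the gas phase stands at 45.3 kcal/mol above the minimum at the reactant end of the path; O1-H7 is 0.98 Å long (bond order 0.80), N7-H7 is 2.04 Å long (0.04), C6-C2 is 2.11 Å long (0.09). At 100% of that stretch the path is not yet at its end: the energy there lies 30.2 kcal/mol above the minimum at the product end of the path. The calculation gives a reaction energy in electronic energy between the minima at the two ends of the path at B3LYP-D3(BJ)/def2-SVP in the gas phase that comes to 15.1 kcal/mol.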